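The forecaster thought at once of a four-centre swap between two neutral molecules, with no charged species in between. The two reactants are the imine `[H]/N=[CH:3]\C` and the enamine `C=[C:7](C)[NH2:1]`. Read off the drawn structures, the job is plain. H3 sits on the imine carbon C3, and the amino nitrogen N1 sits on C7 of the other reactant. In the products, `C=[CH:7]C` and `[H]/N=[C:3](\C)[NH2:1]`, the two groups have changed places. C7-H3 forms and N1-C3 forms, while C3-H3 breaks and C7-N1 breaks. The four reacting atoms, C3, H3, C7 and N1, make up a ring of four at the transition state.

The forecaster reasoned that no ring opens here, so the cost should be that of keeping a four-membered cyclic arrangement in which a hydrogen and a nitrogen change partners in one act. It judged such an arrangement to be geometrically and orbitally awkward, so it expected a barrier of the kind it associated with thermal exchanges of single bonds between closed-shell organic molecules. The forecaster argued that the amino group in the product would conjugate with the carbon-nitrogen double bond, so the products should lie below the reactants. The forecaster concluded that the transition state should therefore be central in its overall look. It expected the hydrogen transfer to run ahead of the nitrogen migration. C3-H3 was thought to be stretched but not broken, and N1-C3 should still be long.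

Now to the saddle point itself, geometry before energy. The calculation gives 1.44 Å for C7-H3 and 1.53 Å for N1-C3 and 1.58 Å for C3-H3 and 1.52 Å for C7-N1 at the transition state. To put these distances beside the bonding, a definition is needed: by bond order is meant the Wiberg bond order in the IAO basis, by charge the IAO charge, at B3LYP-D3(BJ)/def2-SVP on the data set's geometries. On the two forming bonds, the bond order of N1-C3 at the transition state, 0.83, is larger than that of C7-H3, 0.43. On the two breaking bonds, the bond order of C7-N1 at the transition state, 0.87, is larger than that of C3-H3, 0.32. Each bond can also be read as a share of its own change between reactants and products. For the bonds to C3, N1-C3 has made 71% of its change in bond order at the transition state, and C3-H3 has made 66% of its change in bond order. For the bonds to C7, C7-H3 has made 46% of its change in bond order, and C7-N1 has made 24% of its change in bond order. Over the whole ring, the four forming and breaking bonds have made 52% of their change in bond order on average. The charges on the four ring atoms come out as H3 with a charge of -0.05 e, C3 with a charge of 0.21 e and N1 with a charge of -0.22 e; the fourth is C7 with a charge of 0.09 e.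

Next the question of height. On the convention for what comes next: barriers are counted from the separate reactants, each as the data set optimised it on its own; unless something else is named they are given in electronic energy, in the gas phase, at B3LYP-D3/TZVP. The RGD1 data set reports no path followed from this saddle point at a DFT level; it assigned the saddle point to this reaction with a trained classifier; the energies, at B3LYP-D3/TZVP, are the set's own, and the bond orders and charges are ours, at B3LYP-D3(BJ)/def2-SVP on the set's geometries. For the forward direction the calculation gives a barrier in electronic energy at B3LYP-D3/TZVP in the gas phase (above the separate reactants, each as the data set optimised it on its own) that comes to 75.3 kcal/mol. Between the two sides it gives a reaction energy of -8.4 kcal/mol in electronic energy at B3LYP-D3/TZVP in the gas phase (between the molecules of the two sides, each as the data set optimised it on its own). For the way back it gives a reverse barrier in electronic energy at B3LYP-D3/TZVP in the gas phase (above the separate products, each as the data set optimised it on its own) that comes to 83.8 kcal/mol.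

That leaves the four items to be set against these results, one at a time. On the look of the transition state: the blind forecast that the transition state would be central holds: this is a central transition state. On the bond from carbon to hydrogen in the imine: the blind forecast of 1.33 Å for C3-H3 at the transition state came out 0.25 Å too short. On the new bond from nitrogen to carbon: the forecast of 1.95 Å for N1-C3 came out 0.42 Å too long. On the height of the barrier: the blind forecast of 45.0 kcal/mol for the barrier in electronic energy at B3LYP-D3/TZVP in the gas phase (above the separate reactants, each as the data set optimised it on its own) came out 30.3 kcal/mol too low.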